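`FC(F)(F)[C:7]#[CH:9].Cl[B:1](Cl)[Cl:8]>>FC(F)(F)/[C:7](=[CH:9]/[B:1](Cl)Cl)[Cl:8]`

`CC[C:7]#[CH:9].Cl[B:1](Cl)[Cl:8]>>CC/[C:7](=[CH:9]/[B:1](Cl)Cl)[Cl:8]`

One class holds both reactions shown: taken from left to right as drawn, either one is a haloboration of an alkyne, boron and the halogen adding to one side over four centres.

Both the trifluoromethyl member and the ethyl member use boron trichloride as one partner and an alkyne with a hydrogen on its end carbon as the other. In each, the left-hand side is those two separate molecules: the alkyne carbons are C7 and C9, with the hydrogen on C9, and boron trichloride has B1 bonded to three chlorines, one of them Cl8. The right-hand side of each is a single molecule, an alkene with a dichloroboryl group on C9 and a chlorine on C7. Two bonds are new on that side: C9-B1 and C7-Cl8. One bond is gone: B1-Cl8. The link between C9 and C7 is triple on the left-hand side and double on the right-hand side. The one group that differs is the substituent on C7: trifluoromethyl in the trifluoromethyl member, ethyl in the ethyl member. On each side it sits directly on C7, an atom whose bonds change, and on the right-hand side Cl8 shares that carbon with it while B1 stands on the neighbouring C9.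

Right-hand side less left-hand side, taken between the separate, relaxed molecules of the two sides: that is either member's reaction energy; the level B3LYP-D3(BJ)/def2-SVP and electronic energy are common to the four reaction energies; two reaction energies within 1.0 kcal/mol of each other are too close to call; otherwise the more negative one is named as the lower; structures are not part of the comparison: reactants and products are the gas-phase ones in both media.

The reaction energies in the gas phase are -25.0 kcal/mol (the trifluoromethyl member) and -23.6 kcal/mol (the ethyl member): a difference of 1.4 kcal/mol, and the trifluoromethyl member lies lower.

The trifluoromethyl member has a reaction energy of -24.3 kcal/mol in a conductor-like polarizable continuum model of toluene, the ethyl member one of -23.0 kcal/mol; the trifluoromethyl member's reaction energy is the lower of the two, by 1.3 kcal/mol.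

Run the ethyl member's reaction forwards and the trifluoromethyl member's backwards, on paper: the energy of that exchange is the ethyl member's reaction energy less the trifluoromethyl member's.

The step from the gas phase to the conductor-like model of toluene changes the reaction energy of the trifluoromethyl member by +0.7 kcal/mol and that of the ethyl member by +0.6 kcal/mol: the difference goes from +1.4 kcal/mol to +1.3 kcal/mol, a change of 0.1 kcal/mol.

For 52 counted pairs from 61 reactions of the class, a pair's difference changes by a median of 0.2 kcal/mol, against 0.6 kcal/mol for a reaction energy alone, both as sizes; in eight pairs out of ten the change is 0.2 kcal/mol or less; of 28 pairs with a lower member in the gas phase, that member is still the lower in the conductor-like model of toluene in 26, the other one in none, and the call is too close in 2; the pairs counted for the class include this pair.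

For a pair of the class that was not counted, no correction is applied: the difference in the gas phase is taken over in the conductor-like model of toluene, and eight times out of ten that misses by 0.2 kcal/mol or less; in 26 of the 28 ranked pairs the lower member stays the same; single reaction energies are shifted at least twice as much, 0.6 kcal/mol against 0.2 kcal/mol in the median; what is measured is the change of medium, not the error of the continuum model.

For this pair the rule is off by 0.1 kcal/mol, a miss within the 0.2 kcal/mol that covers eight pairs in ten; the trifluoromethyl member stays the lower member, in the gas phase and in the conductor-like model of toluene.

How often such an estimate holds was counted on some computed cases of the class; for further cases it may hold less often.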